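`COC(=O)C[C@@:4]1(C(F)(F)F)[CH2:6][C:9](=O)[O:5]1`

Look at the bonds around C4, C6, C9 and O5, the ones that have to be made and broken in this step: `COC(=O)C[C@@:4]1(C(F)(F)F)[CH2:6][C:9](=O)[O:5]1>>COC(=O)C[C:4](C(F)(F)F)=[CH2:6].O=[C:9]=[O:5]`. As drawn, from left to right, this step is a loss of carbon dioxide from a beta-lactone ([2+2] cycloreversion to an alkene). Two bonds break, C6-C9 and C4-O5. What do you have on the left? One molecule, a lactone with a four-membered ring and one stereocentre. Which atoms make up that ring? C4 is bonded to O5 and to C6, C6 is a methylene joined to C9, and C9 is the carbonyl carbon, bonded to O5. What sits on C4 beyond the ring? A trifluoromethyl group and a methylene arm that ends in a methyl ester, and C4 is the stereocentre. And on the right? Two separate molecules: an alkene with a terminal methylene, and carbon dioxide. Where do the ring atoms end up? C4 and C6 stand in the alkene, where C4-C6 rises to a double bond. C9 and O5 stand in carbon dioxide, where O5-C9 rises to a double bond. Does the step join atoms that were apart? No: each of these double bonds links atoms already bonded in the ring. On the right, C4 is an alkene carbon and no stereocentre. The geometries come from B3LYP-D3(BJ)/def2-SVP and stay the same at both levels; each reaction energy is taken between the separate, relaxed molecules of the two sides; all energies are electronic energies in the gas phase. This step's reaction energy reads -7.5 kcal/mol at B3LYP-D3(BJ)/def2-SVP and -14.5 kcal/mol at B3LYP-D3(BJ)/def2-TZVP: a shift of -7.0 kcal/mol. Within the class, over 172 counted steps, the median shift is -6.0 kcal/mol and eight of ten fall between -6.7 kcal/mol and -5.1 kcal/mol; among those counted, this step lies under that span. As to a further step of the class, the reaction energy at B3LYP-D3(BJ)/def2-TZVP is estimated as the one at B3LYP-D3(BJ)/def2-SVP less 6.0 kcal/mol, with a margin of 0.9 kcal/mol (how far the span above reaches from its median); the margin is on the shift between the two levels alone, not on how accurate either level is. For this step the rule yields -7.5 kcal/mol less 6.0 kcal/mol, that is -13.5 kcal/mol; at B3LYP-D3(BJ)/def2-TZVP the calculation gives -14.5 kcal/mol; the difference, 1.0 kcal/mol, is outside the margin.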